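Which bonds have to be made and which have to change their order in `FC(F)[C:6]#[N+:7][S-:1].CC[CH:2]=[C:9](C)C>>CC[C@@H:2]1[C:6](C(F)F)=[N:7][S:1][C:9]1(C)C`, and what barrier does this step have?

As drawn, from left to right, this step is a 1,3-dipolar cycloaddition of a nitrile sulfide to an alkene.

C6-C2 and S1-C9 have to be made, C6-N7 goes from the triple bond drawn in the reactant to a double bond, and C2-C9 drops to a single bond. Nothing breaks outright: both of the old multiple bonds survive in the product at a reduced order.

The nitrile sulfide is a chain of three atoms, C6, N7 and S1, drawn with a positive formal charge on N7 and a negative formal charge on S1. C6 carries a difluoromethyl group, whose carbon bears two fluorines and one hydrogen and takes no part in the bond changes. S1 has N7 as its only neighbour. The alkene has its double bond between C2 and C9. C2 bears one hydrogen and an ethyl group; C9 bears two methyl groups and no hydrogen.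

The two ends of the chain, C6 and S1, are the atoms that receive new bonds, and the drawn product pairs them with the alkene in one way: C6 goes to C2, the carbon with the ethyl group, and S1 goes to C9, the carbon with the two methyl groups. N7 receives no new bond and keeps S1 as its neighbour.

New in the product is a five-membered ring of C2, C6, N7, S1 and C9, and the formal charges on N7 and S1 are gone. C6 now bears its difluoromethyl group, C2 and a double bond to N7, and C2 is drawn as a stereocentre.

Counted from the complex of the two partners: electronic energies, gas phase, geometries from B3LYP-D3(BJ)/def2-SVP throughout. From the separated molecules this step's barrier at B3LYP-D3(BJ)/def2-SVP reads 0.6 kcal/mol; they first bind to a complex 8.3 kcal/mol below them, and from that complex the barriers here are counted. The depth of the complex is no sharp number here: in a double-zeta basis close partners borrow each other's basis functions, and that lowers both the complex and the transition state by a few kcal/mol against the separated molecules. +0.7 kcal/mol: by so much this step's barrier moves from B3LYP-D3(BJ)/def2-SVP, 8.9 kcal/mol, to B3LYP-D3(BJ)/def2-TZVP, 9.6 kcal/mol. Among the 667 steps of its class computed alike the median move is +0.7 kcal/mol; between +0.1 kcal/mol and +1.1 kcal/mol lie eight of ten: this step lies inside that span. A next step of this class computed alike: its barrier at B3LYP-D3(BJ)/def2-SVP plus the class's median, give or take 0.6 kcal/mol, is what to expect at B3LYP-D3(BJ)/def2-TZVP: it held in eight of ten or more of these steps. On this step itself 8.9 kcal/mol with the median added gives 9.6 kcal/mol, 0.0 kcal/mol from the 9.6 kcal/mol at B3LYP-D3(BJ)/def2-TZVP: within that allowance; taken as it is, the barrier at B3LYP-D3(BJ)/def2-SVP misses that at B3LYP-D3(BJ)/def2-TZVP by 0.7 kcal/mol; this step is itself among the 667 steps counted.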